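Student: What happens, bond by bond, when hydroxylamine meets methacrylonitrile in this exchange, and how high is the hill?

On first seeing the structures, the forecaster pictured a ring of reacting atoms closing in one go. Let me set out what is drawn before I retell the rest. The reaction is `C=[C:9](C)[C:5]#N.O[NH2:3]>>C=[CH:9]C.N#[C:5][NH:3]O`. To name the two molecules, partner A is `[NH2:3]O`, which bears N3 and H3, and partner B is `C=[C:9](C)[C:5]#N`, which bears C5 and C9. From the drawing alone, four bonds are involved. C5-N3 forms, and C9-H3 forms. N3-H3 breaks, and C9-C5 breaks. The cyano carbon moves from the alkene carbon to the nitrogen, and the hydrogen travels the opposite way. The four reacting atoms make a ring of four atoms at the transition state.

Now the forecast. The forecaster reasoned that two bonds would break and two would form across this one small ring, with no intermediate along the way. It reasoned that a ring of that size should give poor orbital overlap, so the barrier should exceed that of an ordinary hydrogen transfer or cycloaddition. The forecaster thought that the substituents would help somewhat. In the forecaster's view the cyano group could spread negative character over its own pi system while it shifts between its two partners. The methyl group on the alkene carbon was thought to steady that carbon as it gives up the cyano group. The forecaster argued that the hydroxyl oxygen would make the hydrogen on nitrogen more acidic and would lift the lone pair on nitrogen, easing the attack on the cyano carbon. Weighing the bonds given up against the bonds won, the forecaster judged that the step should be close to thermoneutral. For such an exchange the forecaster concluded that the transition state would sit in the middle. The bond from nitrogen to hydrogen should then be stretched yet still present, and the bond from carbon to hydrogen should be partly made and still long.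

So much for reasoning from the drawing. We start with geometry, and with the hydrogen that changes hands. In the optimised saddle point one finds C9-H3 measuring 1.39 Å at the transition state, against C9-H3 measuring 1.10 Å at the product end of the path. On that distance: the blind forecast of 1.48 Å for C9-H3 at the transition state is 0.09 Å longer than the calculated value and counts as a hit. The bond that the hydrogen leaves begins with N3-H3 measuring 1.02 Å at the reactant end of the path, and the saddle point has N3-H3 measuring 1.41 Å at the transition state. The forecast of 1.26 Å for N3-H3 is 0.15 Å shorter than the calculated value and counts as a hit. The motion across the saddle point has a single imaginary frequency of 1728i cm-1. Within that mode, of the stretching of the four forming and breaking bonds in the imaginary mode, C9-H3 makes up 53%, and of the stretching of the four forming and breaking bonds in the imaginary mode, N3-H3 makes up 46%.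

The heavy atoms come next. The calculation places C5-N3 measuring 1.50 Å at the transition state and C9-C5 measuring 1.65 Å.

How far has each bond come? A word on terms: by bond order is meant the Wiberg bond order in the IAO basis, by charge the IAO charge, at B3LYP-D3(BJ)/def2-SVP. For the two forming bonds, C5-N3 has made 70% of its change in bond order at the transition state, while C9-H3 has made 42% of its change in bond order. For the two breaking bonds, N3-H3 has made 59% of its change in bond order, and C9-C5 has made 34% of its change in bond order. Over the whole ring, on average the four forming and breaking bonds stand at 51% of their change in bond order. As to where the saddle point lies on the path, the blind forecast that the transition state would be central holds: the transition state is central.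

What does each molecule pay to reach that shape? Before any energy, the convention: what follows is electronic energy at ωB97M-V/def2-TZVP on geometries from B3LYP-D3(BJ)/def2-SVP in the gas phase wherever nothing else is named, with each barrier counted from the complex of the two partners. Splitting the climb into its parts, the 53.2 kcal/mol of electronic energy to distort partner A, the 34.2 kcal/mol of electronic energy to distort partner B and the electronic interaction energy of -7.1 kcal/mol between them add up to the barrier of 80.3 kcal/mol in electronic energy above the separated molecules at B3LYP-D3(BJ)/def2-SVP in the gas phase. The end points of the path differ by an 18.3 kcal/mol reaction energy in electronic energy between the minima at the two ends of the path at ωB97M-V/def2-TZVP//B3LYP-D3(BJ)/def2-SVP in the gas phase. At this level, and between these minima, the step is more uphill than the forecaster's guess of close to thermoneutral. That leaves the height of the hill you asked about, for which the computed answer is a 95.5 kcal/mol barrier in electronic energy above the complex of the two partners at ωB97M-V/def2-TZVP//B3LYP-D3(BJ)/def2-SVP in the gas phase. Concerning this height, the blind forecast of 50.0 kcal/mol for the barrier in electronic energy above the complex of the two partners at ωB97M-V/def2-TZVP//B3LYP-D3(BJ)/def2-SVP in the gas phase lies 45.5 kcal/mol under the calculated value.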